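I read the structures before anything else. Here is the step as drawn: `C[C:2](=O)[O:1]/[C:8](C)=[CH:3]\[C:5](c1ccc(F)cc1)=[O:6]>>C[C:2](=O)[O:6]/[C:5](c1ccc(F)cc1)=[CH:3]\[C:8](C)=[O:1]`. On the left, C2 is the carbonyl carbon of an acetyl group, and it sits on O1. O1 sits on C8. C8 bears a methyl group and a double bond to C3. C3 carries one hydrogen and is joined to C5. C5 bears the fluorophenyl ring and a double bond to O6. On the right, the acetyl group sits on O6, and C8 is a ketone carbon that keeps its methyl group. So O6-C2 forms and O1-C2 breaks. The drawing settles the rest of the chain. C8-O1 rises to a double bond and O6-C5 drops to a single bond. C5-C3 rises to a double bond and C3-C8 drops to a single bond. As drawn, from left to right, this step is a 1,5-shift of an acyl group between the two oxygens of an enol ester of a 1,3-dicarbonyl compound.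

Now the expectations from these structures. The forecaster reasoned that no charge would have to be created and no fragment would leave, so a single transition state should link the two ends with no intermediate. The forecaster judged O6 a reasonable nucleophile and C2 electrophilic; it expected O6 to begin bonding to C2 first. The O1-C2 bond would lengthen only then. The forecaster judged the two sides close in energy, and it concluded that the transition state should be central. The forecaster assumed that partial loss of conjugation and pyramidalization of C2 would make the barrier costly.

I walk the path now, from the reactant end. Unless something else is named, an energy here is an electronic energy at B3LYP-D3(BJ)/def2-SVP in the gas phase, and a barrier is counted from the minimum at the reactant end of the path. Charges are IAO charges and bond orders are Wiberg bond orders in the IAO basis.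

I look at C2 and its two oxygens, O1 and O6. At 25% of the stretch of the path in which the bonds change the electronic energy at B3LYP-D3(BJ)/def2-SVP in the gas phase is 5.1 kcal/mol above the minimum at the reactant end of the path, with O6-C2 at 2.15 Å (bond order 0.12), O1-C2 at 1.44 Å (0.85).

Where does the transition state lie? The transition state lies at 54% of the stretch of the path in which the bonds change. The blind forecast that the transition state would be central holds: judged by how far the bond changes have come, the transition state is central.

At that saddle point the calculation gives a 12.0 kcal/mol barrier in electronic energy above the minimum at the reactant end of the path at B3LYP-D3(BJ)/def2-SVP in the gas phase. Right beside it stands a 13.7 kcal/mol barrier in electronic energy above the minimum at the reactant end of the path at ωB97M-V/def2-TZVP//B3LYP-D3(BJ)/def2-SVP in the gas phase. On the height of the climb, the blind forecast of 29.0 kcal/mol for the barrier in electronic energy above the minimum at the reactant end of the path at B3LYP-D3(BJ)/def2-SVP in the gas phase was 17.0 kcal/mol too high.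

Do the two bonds at C2 change together or one after the other? The blind forecast that O6-C2 would change before O1-C2 along the path does not hold: along the path O1-C2 and O6-C2 change together. Each bond has its own midpoint. O1-C2 reaches half of its change at 53% of the stretch of the path in which the bonds change, and O6-C2 reaches half of its change at 55% of that stretch.

For the profile as a whole, the blind forecast that the path would run in one stage holds: the path has a single stage.

I return to O6-C2 and O1-C2 on the far side of the saddle point. At 74% of the stretch of the path in which the bonds change the electronic energy at B3LYP-D3(BJ)/def2-SVP in the gas phase is 7.3 kcal/mol above the minimum at the reactant end of the path, with O6-C2 at 1.49 Å (bond order 0.78), O1-C2 at 2.04 Å (0.19). The point at 74% of that stretch is not the path's end: its energy stands 6.8 kcal/mol above the minimum at the product end of the path. The calculation finds a reaction energy in electronic energy between the minima at the two ends of the path at B3LYP-D3(BJ)/def2-SVP in the gas phase that comes to 0.5 kcal/mol.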